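A: On seeing `C[C:2](C)=[CH:8]/[C:5](C)=[CH:9]/O` fold into `C[C:2]1(C)[CH:8]2[CH:9](O)[C:5]21C`, the forecaster thought first of a diene closing onto itself. The new bonds C5-C2 and C9-C8 form, and the product as drawn has two fused three-membered rings.

B: What did that suggest to it about the height of the climb?

A: The forecaster mistakenly reasoned that a thermal ring closure of four electrons should be disfavoured by symmetry, when in fact such a closure is allowed in the conrotatory mode. It reasoned that the bicyclic product would be costly to build, so the barrier should be very high.

B: And the timing of the two closures?

A: C2 carries two methyl groups and C5 carries one. The forecaster argued that radical character left on those two carbons would be the better stabilised possibility. It thought that the hydroxyl group on C9 would make that end a good partner for C8. The C9-C8 distance at the saddle point was therefore expected to be the shorter of the two, and the C5-C2 distance was expected to be somewhat longer.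

B: Where along the path did it put the saddle point?

A: The forecaster reasoned that an energetically costly step toward such a product should have a late transition state, with the forming bonds expected to be short already.

B: Then let us go through the optimised saddle point. The reacting atoms form a ring of four atoms there. Which contact do you take up now?

A: The one between the methyl-bearing carbons. The optimised geometry has C5-C2 measuring 2.42 Å at the transition state. On that distance, the forecast of 2.25 Å for C5-C2 came out 0.17 Å too short.

B: What about the other contact?

A: The same structure shows C9-C8 measuring 1.52 Å. The forecast of 1.85 Å for C9-C8 came out 0.33 Å too long.

B: Lengths are one yardstick. How far have the bonds come in bond order?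

A: A convention is needed for that: by bond order is meant the Wiberg bond order in the IAO basis, by charge the IAO charge, at B3LYP-D3(BJ)/def2-SVP. Counted that way, C9-C8 stands at 94% of its change in bond order at the transition state, while C5-C2 stands at 22% of its change in bond order.

B: And averaged over the pair?

A: There the two forming bonds have made 58% of their change in bond order on average. As to where the saddle point lies, the blind forecast that the transition state would be late does not hold: the saddle point is central.

B: That leaves the energy. How are the energies counted?

A: Throughout, barriers are counted from the minimum at the reactant end of the path; unless something else is named they are given in electronic energy, in the gas phase, at ωB97M-V/def2-TZVP//B3LYP-D3(BJ)/def2-SVP. The other end of the path comes with a 25.1 kcal/mol reaction energy in electronic energy between the minima at the two ends of the path at ωB97M-V/def2-TZVP//B3LYP-D3(BJ)/def2-SVP in the gas phase.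

B: How high is the saddle point itself?

A: The calculation finds a barrier of 71.5 kcal/mol in electronic energy above the minimum at the reactant end of the path at ωB97M-V/def2-TZVP//B3LYP-D3(BJ)/def2-SVP in the gas phase. For this height, the blind forecast of 58.0 kcal/mol for the barrier in electronic energy above the minimum at the reactant end of the path at ωB97M-V/def2-TZVP//B3LYP-D3(BJ)/def2-SVP in the gas phase came out 13.5 kcal/mol too low.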